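Take nothing on trust: in `COC(OC)[C:3]1=[C:1](C)[C@H:8]2CC[C@@H:6]1[C:4]2=[O:9]>>COC(OC)[C:3]1=[CH:6]CC[CH:8]=[C:1]1C.[C-:4]#[O+:9]`, the bonds that have to break are C8-C4 and C6-C4, and no new bond forms between atoms that start apart. As drawn, from left to right, this step is a cheletropic loss of carbon monoxide from a cyclic ketone to a diene.

Check the drawing atom by atom. C4 carries O9 and is bonded to C6 and to C8, so it is a one-carbon bridge in the reactant. C3 and C1 share a double bond; C3 holds the carbon with two methoxy groups, and C1 holds a methyl group. C6 is bonded to C3, and C8 is bonded to C1. Between C6 and C8 runs a chain of two methylene groups, untouched in the drawing. C6 and C8 each hold one hydrogen on both sides of the arrow. On the right-hand side, C4 and O9 stand apart as carbon monoxide, joined by a triple bond. The ring that remains has six atoms and two double bonds. C8-C1 rises to a double bond, C3-C6 rises to a double bond, and C1-C3 drops to a single bond.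

The drawing gives the bookkeeping; timing and height remain open questions. For all that comes next, what follows is electronic energy at B3LYP-D3(BJ)/def2-SVP in the gas phase, with each barrier counted from the minimum at the reactant end of the path, wherever nothing else is named. Also, bond orders are Wiberg bond orders in the IAO basis and charges are IAO charges.

C8-C4 and C6-C4 both meet at C4: do they change together or one after the other? Along the path C8-C4 and C6-C4 change together. The path runs in one stage.

Where on the way does the transition state stand? The transition state lies at 49% of the stretch of the path in which the bonds change. And how much is left of the two bonds to C4 at that saddle, C8-C4 and C6-C4? 49% into the stretch of the path in which the bonds change, the electronic energy at B3LYP-D3(BJ)/def2-SVP in the gas phase stands at 35.7 kcal/mol above the minimum at the reactant end of the path; C8-C4 is 2.11 Å long (bond order 0.39), C6-C4 is 2.12 Å long (0.39). Is either of these two bonds ahead of the other there? At the transition state, C8-C4 and C6-C4 are about equally far along. How far have the bond changes come at that point? Judged by how far the bond changes have come at the transition state, 58% on average (under 40% early, over 60% late), the transition state is central; the per cent of the stretch says where it lies on the way, which is another measure.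

How high is the saddle, then? The climb comes out as a barrier of 35.7 kcal/mol above the minimum at the reactant end of the path, in electronic energy at B3LYP-D3(BJ)/def2-SVP in the gas phase. Beside it stands a barrier of 40.1 kcal/mol above the minimum at the reactant end of the path, in electronic energy at ωB97M-V/def2-TZVP//B3LYP-D3(BJ)/def2-SVP in the gas phase.

Now look past the saddle, at C8-C4 and C6-C4 again: how much bond order remains on each? 99% into the stretch of the path in which the bonds change, the electronic energy at B3LYP-D3(BJ)/def2-SVP in the gas phase stands at 21.0 kcal/mol above the minimum at the reactant end of the path; C8-C4 is 2.64 Å long (bond order 0.06), C6-C4 is 2.65 Å long (0.05). At 99% of that stretch the path is not yet at its end: the energy there lies 12.1 kcal/mol above the minimum at the product end of the path. The step has a reaction energy that comes to 8.9 kcal/mol between the minima at the two ends of the path, in electronic energy at B3LYP-D3(BJ)/def2-SVP in the gas phase.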